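The forecaster could see the structures, the bonds that change, the level and the medium; it could see no number of the calculation. The reaction as drawn is `c1c(ccc(Cc2cc[c:2]([cH:5][cH:9]2)OC(F)(F)F)c1)-c1[nH]c2c(ccc(c2)OC)c(c1C)=O.[CH3:4]>>FC(F)(F)O[C:2]1=CC=C([CH:9][C@H:5]1[CH3:4])Cc1ccc(-c2[nH]c3c(ccc(c3)OC)c(c2C)=O)cc1`. The step is an attack of a small carbon radical at a ring carbon of a six-membered aromatic ring. C5 carries a hydrogen and is bonded to C2 and C9, and C2 bears the trifluoromethoxy group. In the product C5 carries the methyl group as well, with C5-C4 as the new bond, and C9-C5 and C5-C2 drop to single bonds.

What has to be known first is how much the ring resists this attack. The forecaster reasoned that the ring would lose its aromatic character and become a cyclohexadienyl radical. It concluded that the barrier should stay well above that for addition to a simple alkene. What might lighten the cost? The forecaster expected the unpaired electron to spread over C2, C9 and the ring carbon para to C5. It thought the oxygen on C2 would then give a small benefit, and it thought the alkyl substituent would offer almost no stabilisation. The trifluoromethoxy group should make the ring slightly poorer in electrons, and that should modestly suit the mildly nucleophilic methyl radical. The neighbouring group was expected to get in the way only slightly. The distant quinolone unit should have little electronic influence. The forecaster concluded that the barrier should lie close to that for methyl addition to plain benzene, perhaps slightly below it. It reasoned that a moderately exothermic step should have an early transition state with a long forming bond.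

What do the numbers say? For all that follows, values are gas-phase electronic energy, measured from the separate molecules. The origin of both geometries and energies is OrbMol v2, a neural network potential.

How high is the climb? The addition of the methyl radical at C5 faces an 8.4 kcal/mol barrier. The blind guess of 7.5 kcal/mol for the barrier proved 0.9 kcal/mol too low. The barrier belongs to one initial conformer.

And the balance between the two sides? The step has a reaction energy that comes to -16.8 kcal/mol between the separated, relaxed molecules of the two sides.

What has to be checked next is the ring around C5. The computation returns C9-C5 at 1.39 Å at the reactant end and C5-C2 measuring 1.38 Å in the path's first minimum. The same two ring bonds then show a C9-C5 separation of 1.41 Å at the saddle point and C5-C2 measuring 1.41 Å at the transition state. Next come C9-C5 measuring 1.50 Å at the end of the path, C5-C2 measuring 1.49 Å at the path's product end and C5-C4 measuring 1.54 Å in the path's last minimum.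

One distance remains: how far apart are the two carbons at the transition state? The computed structure has C5-C4 at 2.17 Å at the transition state. The guess of 2.27 Å for C5-C4 lay 0.10 Å too long. The potential approximates ωB97M-V in def2-TZVPD. A fit to DFT on similar steps raised the energy of the separated reactants by four tenths of a kcal/mol.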